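In the reaction `C(=C/c1oc(cc1)[N+]([O-])=O)/c1nsc([c:4]1)N(C(C)=O)C[CH:6]=[CH2:5]>>o1c(ccc1[N+]([O-])=O)/C=C\c1nsc2N(C[C@@H:6]([CH2:5])[c:4]12)C(C)=O`, the radical carbon C4 belongs to an isothiazole ring and stands between two substituted ring carbons. One of these carries an amide nitrogen, and the other carries an alkenyl group bearing a nitrofuran ring. The amide nitrogen holds an acetyl group and an allyl group. A methylene links this nitrogen to C6, which bears one hydrogen and is doubly bonded to the terminal carbon C5. The step is a closure of a five-membered ring by an aryl radical onto an allyl group. One bond forms, C6-C4, and none breaks. C5-C6 becomes single. In the product, the new ring holds C4, C6, the methylene, the amide nitrogen and the ring carbon that bears it, while the unpaired electron sits on C5 outside this ring.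

How far apart are C6 and C4 at the saddle point? How much has C5-C6 stretched there? The forming bond appears with C6-C4 at 2.29 Å at the transition state and C6-C4 measuring 1.51 Å at the product end of the path. The optimised structures give C5-C6 measuring 1.32 Å at the path's start, C5-C6 measuring 1.35 Å at the transition state and C5-C6 measuring 1.49 Å at the end of the path.

How high is the barrier, and where does the step lie in energy? For these questions, gas-phase electronic energy is meant, counted from the starting minimum. Behind the structures and energies stands a neural network potential, OrbMol v2. The computation returns a barrier that comes to 2.0 kcal/mol. For the ring closure as a whole, it gives a reaction energy of -33.4 kcal/mol from start to end of the path. The path was traced from a single starting conformer. The potential approximates ωB97M-V with def2-TZVPD.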